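`C[S:9]Cc1ccc(F)cc1.C=C[CH2:2][Cl:6]`

What is the barrier of this step, and which numbers can be quoted for one and the same saddle point?

Sulfur S9 of `C[S:9]Cc1ccc(F)cc1` carries a methyl group and a benzyl group whose ring has fluorine in the para position. The methylene carbon C2 of `C=C[CH2:2][Cl:6]` carries Cl6 and a vinyl group. The reaction as drawn is `C[S:9]Cc1ccc(F)cc1.C=C[CH2:2][Cl:6]>>C=C[CH2:2][S@@+:9](C)Cc1ccc(F)cc1.[Cl-:6]`. The bond S9-C2 forms and C2-Cl6 breaks in the same step. Two neutral molecules become a cation and a chloride anion.

The step drawn here, read from left to right, is a bimolecular alkylation of a sulfide by an alkyl halide to a sulfonium salt.

From the structures one would expect the vinyl group next to C2 to lower the barrier relative to a simple primary alkyl chloride. The forecaster reasoned that a soft and polarizable sulfur should be well suited to attack at carbon. The forecaster argued that the para fluorine should reduce the nucleophilicity of sulfur only slightly. Chloride was thought to be a moderate leaving group that should keep the barrier from being very low. For the reaction energy, the forecaster reasoned that charge would be separated from neutral reactants. It thought that the continuum should stabilize both ions substantially. It reasoned that dealkylation of the cation by chloride would tend to run the step backwards. The forecaster concluded that the reaction should be slightly endothermic.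

Unless something else is named, an energy here is an electronic energy at ωB97M-V/def2-TZVP on geometries from B3LYP-D3(BJ)/ma-def2-SVP (with p functions on hydrogen) in a conductor-like polarizable continuum model of acetonitrile, and a barrier is counted from the separated molecules; the geometries were optimised in that medium too. The calculation gives the step a barrier in electronic energy above the separated molecules at ωB97M-V/def2-TZVP//B3LYP-D3(BJ)/ma-def2-SVP (with p functions on hydrogen) in a conductor-like polarizable continuum model of acetonitrile that comes to 18.7 kcal/mol. As to the height of the climb, the blind forecast of 22.0 kcal/mol for the barrier in electronic energy above the separated molecules at ωB97M-V/def2-TZVP//B3LYP-D3(BJ)/ma-def2-SVP (with p functions on hydrogen) in a conductor-like polarizable continuum model of acetonitrile lies 3.3 kcal/mol over the calculated value.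

The same saddle point can also be counted from another zero. A second starting point is the complex that the two partners form, and the computed count from there is a barrier in electronic energy above the complex of the two partners at ωB97M-V/def2-TZVP//B3LYP-D3(BJ)/ma-def2-SVP (with p functions on hydrogen) in a conductor-like polarizable continuum model of acetonitrile that comes to 21.3 kcal/mol. Counted from the complex of the two partners the barrier in electronic energy at B3LYP-D3(BJ)/ma-def2-SVP (with p functions on hydrogen) in a conductor-like polarizable continuum model of acetonitrile is 3.9 kcal/mol higher than counted from the separated molecules. One caution: in a basis of this size each partner borrows the other's basis functions once the two are close, which lowers the complex and the transition state by a few kcal/mol against the separated molecules (basis-set superposition).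

The next thing to vary is the level of theory, with the geometries kept as they are. The barrier in electronic energy above the separated molecules in a conductor-like polarizable continuum model of acetonitrile, always with the saddle point and the minima on both sides as optimised at B3LYP-D3(BJ)/ma-def2-SVP (with p functions on hydrogen), comes to 7.2 kcal/mol at B3LYP-D3(BJ)/ma-def2-SVP (with p functions on hydrogen), 10.4 kcal/mol at B3LYP-D3(BJ)/def2-TZVP, 18.2 kcal/mol at ωB97X-D/def2-TZVP and 18.7 kcal/mol at ωB97M-V/def2-TZVP.

The last question is where the step leads. The path ends with a -4.8 kcal/mol reaction energy in electronic energy between the minima at the two ends of the path at ωB97M-V/def2-TZVP//B3LYP-D3(BJ)/ma-def2-SVP (with p functions on hydrogen) in a conductor-like polarizable continuum model of acetonitrile. The geometry's own level records a -8.8 kcal/mol reaction energy in electronic energy between the minima at the two ends of the path at B3LYP-D3(BJ)/ma-def2-SVP (with p functions on hydrogen) in a conductor-like polarizable continuum model of acetonitrile. The separate molecules come out with a -0.4 kcal/mol reaction energy in electronic energy between the separate, relaxed molecules of the two sides at ωB97M-V/def2-TZVP//B3LYP-D3(BJ)/ma-def2-SVP (with p functions on hydrogen) in a conductor-like polarizable continuum model of acetonitrile. The blind forecast of 4.0 kcal/mol for the reaction energy in electronic energy between the separate, relaxed molecules of the two sides at ωB97M-V/def2-TZVP//B3LYP-D3(BJ)/ma-def2-SVP (with p functions on hydrogen) in a conductor-like polarizable continuum model of acetonitrile lies 4.4 kcal/mol over the calculated value.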